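A: The step is `C[Si](C)(C)Oc1cccc(-[c:9]2[n:2][s:5][c:7](=O)[o:1]2)c1>>C[Si](C)(C)Oc1cccc([C:9]#[N+:2][S-:5])c1.O=[C:7]=[O:1]`. The forecaster thought of a five-membered ring coming apart in one uneven motion. The step drawn here, read from left to right, is a loss of carbon dioxide from a 1,3,4-oxathiazol-2-one to a nitrile sulfide.

B: What can be read off the drawing alone?

A: The ring holds C9, N2, S5, C7 and O1, with the aryl group on C9 and the exocyclic oxygen on C7. C9-O1 and S5-C7 are the two bonds that break, and carbon dioxide leaves with C7 and O1.

B: And the substituent on the aryl ring?

A: A silyl ether stands at the meta position. The forecaster judged it too remote to do much for C9, nitrogen or sulfur. It reasoned that the aryl group would give only ordinary conjugative help.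

B: How high a climb, then?

A: The forecaster inferred the barrier from the heating that it thought such a ring would require.

B: Which bond should stretch more?

A: The forecaster reasoned that S5-C7 would be the weaker and longer bond. It expected that bond to stretch the most at the transition state. C9-O1 should be shorter and stiffer, and it should lag.

B: And the look of the transition state?

A: The forecaster pictured bond breaking under way with the fragments still unseparated. It judged the energetics nearly balanced. It concluded that the transition state would be central.

B: Now the calculation. Start with C9-O1.

A: Along the computed path the bond runs from C9-O1 at 1.37 Å at the reactant end of the path to C9-O1 at 2.07 Å at the transition state. The forecast of 1.92 Å for C9-O1 came out 0.15 Å too short, which counts as a hit.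

B: And S5-C7?

A: The optimised structures have S5-C7 at 1.79 Å at the reactant end of the path and S5-C7 at 2.15 Å at the transition state. The forecast of 2.40 Å for S5-C7 came out 0.25 Å too long.

B: How far have the bonds come?

A: Charges are IAO charges and bond orders are Wiberg bond orders in the IAO basis, at B3LYP-D3(BJ)/def2-SVP. The saddle point carries a bond order of 0.27 for C9-O1 at the transition state and a bond order of 0.56 for S5-C7. C9-O1 stands at 74% of its change in bond order, and S5-C7 stands at 47% of its change in bond order. The forecast that S5-C7 would stretch the most and that C9-O1 would lag does not hold. The two breaking bonds have made 60% of their change in bond order on average. The blind forecast that the transition state would be central does not hold: the saddle point is late.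

B: Which bond moves off first?

A: Along the path C9-O1 changes before S5-C7.

B: And the two bonds that remain, C9-N2 and C7-O1?

A: At the saddle point the calculation has a bond order of 2.23 for C9-N2 at the transition state and a bond order of 1.53 for C7-O1.

B: Is that structure a genuine saddle point, and what moves in it?

A: It has a single imaginary frequency of 394i cm-1. C9-O1 makes up 63% of the stretching of the two breaking bonds in the imaginary mode, and S5-C7 makes up 37% of the stretching of the two breaking bonds in the imaginary mode.

B: Where does the charge go?

A: The sulfur shows 0.35 e on S5 at the reactant end of the path and 0.13 e on S5 at the transition state. The departing carbon shows 0.37 e on C7 at the reactant end of the path and 0.51 e on C7 at the transition state. The ring oxygen shows -0.30 e on O1 at the reactant end of the path and -0.45 e on O1 at the transition state.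

B: Does the path pause anywhere on the way?

A: The path runs in one stage.

B: That leaves the height of the climb.

A: Barriers are counted from the minimum at the reactant end of the path; unless something else is named they are given in electronic energy, in the gas phase, at ωB97M-V/def2-TZVP//B3LYP-D3(BJ)/def2-SVP. The computed path has a barrier in electronic energy above the minimum at the reactant end of the path at ωB97M-V/def2-TZVP//B3LYP-D3(BJ)/def2-SVP in the gas phase that comes to 39.8 kcal/mol. The blind forecast of 34.0 kcal/mol for the barrier in electronic energy above the minimum at the reactant end of the path at ωB97M-V/def2-TZVP//B3LYP-D3(BJ)/def2-SVP in the gas phase came out 5.8 kcal/mol too low.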